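The path starts at the reactant end with two separate molecules, and the step as drawn runs `FC(F)[C:9]#[N+:3][CH2-:7].C[N:2]=[CH2:4]>>C[N:2]1[CH2:7][N:3]=[C:9](C(F)F)[CH2:4]1`. As drawn, from left to right, this step is a 1,3-dipolar cycloaddition of a nitrile ylide to an imine. In the ylide, three atoms make up the reacting unit: C9, which carries the difluoromethyl group, then N3, which bears a formal positive charge, then C7, a methylene end with a formal negative charge. In the imine, N2 carries a methyl group and is doubly bonded to the methylene carbon C4. Neither molecule holds a ring. The drawn product holds a five-membered ring with two nitrogen atoms, a methyl group on one of them and the difluoromethyl group on a ring carbon. Reading the labels off the two sides gives the bonds that must be made. C9-C4 forms and joins the ylide to the carbon of the imine. C7-N2 forms and joins the methylene end of the ylide to the nitrogen of the imine. C4-N2, a double bond on the left, drops to a single bond in the ring, and C9-N3 drops from a triple to a double bond. The ring then runs from N2 to C7, on to N3 and C9, through C4 and back to N2.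

Two conventions apply from here on. The bond orders are of Wiberg's kind, in the IAO basis. What follows is electronic energy at B3LYP-D3(BJ)/def2-SVP in the gas phase, with each barrier counted from the complex of the two partners, wherever nothing else is named. The atoms to look at are C9 and C4, and C7 and N2. 2% into the stretch of the path in which the bonds change, the electronic energy at B3LYP-D3(BJ)/def2-SVP in the gas phase stands at 7.4 kcal/mol above the complex of the two partners; C9-C4 is 2.68 Å long (bond order 0.07), C7-N2 is 2.78 Å long (0.05).

Where does the transition state lie? The transition state is reached at 38% of the stretch of the path in which the bonds change. How high does the energy stand at that point? The calculation gives a barrier of 11.7 kcal/mol above the complex of the two partners, in electronic energy at B3LYP-D3(BJ)/def2-SVP in the gas phase. Beside it stands a barrier of 11.0 kcal/mol above the complex of the two partners, in electronic energy at ωB97M-V/def2-TZVP//B3LYP-D3(BJ)/def2-SVP in the gas phase. How far have the two forming bonds come at the transition state? Early or late is judged here by the bond orders: on average the two forming bonds have come 25% of their way at the transition state (early under 40%, late over 60%), which makes it early; the place on the way, in per cent of the stretch, is a second measure. The path has a single stage.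

The same pairs of atoms, C9 with C4 and C7 with N2, are the ones to read again on the product side of the transition state. 50% into the stretch of the path in which the bonds change, the electronic energy at B3LYP-D3(BJ)/def2-SVP in the gas phase stands at 9.5 kcal/mol above the complex of the two partners; C9-C4 is 2.26 Å long (bond order 0.41), C7-N2 is 2.09 Å long (0.44). From the point at 50% of that stretch the energy has 66.4 kcal/mol yet to fall to the minimum at the product end of the path. The step has a reaction energy that comes to -56.9 kcal/mol between the minima at the two ends of the path, in electronic energy at B3LYP-D3(BJ)/def2-SVP in the gas phase. On the same geometries the more reliable ωB97M-V/def2-TZVP gives this step a reaction energy of -64.9 kcal/mol.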